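`C1CC1[N+:1](=[CH2:9])[O-:3].C/[N:4]=[CH:7]/CC(F)F`

Both reactions start from the same dipole, `C1CC1[N+:1](=[CH2:9])[O-:3]`, and both join it to an imine that has a methyl group on N4 and a methylene group on C7. In the difluoromethyl member the imine is `C/[N:4]=[CH:7]/CC(F)F`, and the reaction as drawn is `C1CC1[N+:1](=[CH2:9])[O-:3].C/[N:4]=[CH:7]/CC(F)F>>C[N:4]1[CH2:9][N:1](C2CC2)[O:3][C@H:7]1CC(F)F`. In the trifluoromethyl member the imine is `C/[N:4]=[CH:7]/CC(F)(F)F`. Each reaction forms two bonds, C9-N4 and O3-C7, and closes a ring of five atoms through N1, O3, C7, N4 and C9. C9-N1 and N4-C7 each drop to a single bond.

The one change lies in the chain on C7. The end carbon of that chain has two fluorines and a hydrogen in one member, three fluorines in the other. This carbon is bonded to the methylene group, and the methylene group to C7. C7 gains a bond, the methylene group gains none, and the changed carbon stands one bond beyond it. What does a change at that distance do to the barrier? Which new bond differs at the transition state? Where does each reaction end?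

For the energies, unless something else is named, barriers are counted from the separated molecules and given in electronic energy, in the gas phase, at ωB97M-V/def2-TZVP//B3LYP-D3(BJ)/def2-SVP. In the calculation, from the trifluoromethyl member to the difluoromethyl member the barrier in electronic energy above the separated molecules at ωB97M-V/def2-TZVP//B3LYP-D3(BJ)/def2-SVP in the gas phase goes down by 1.1 kcal/mol, from 9.6 kcal/mol to 8.5 kcal/mol.

C7 carries the chain with the changed group. The bond to ask about next is O3-C7. How long is it at each saddle point? In the optimised structures, O3-C7 at the transition state of the difluoromethyl member, 2.23 Å, is longer than that bond at the transition state of the trifluoromethyl member, 2.15 Å. The two forming distances appear as 1.90 Å for C9-N4 and 2.23 Å for O3-C7 at the transition state of the difluoromethyl member, beside 1.93 Å for C9-N4 and 2.15 Å for O3-C7 at the transition state of the trifluoromethyl member.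

N4 is the imine atom with the methyl group, and C9 is the methylene end of the dipole. For the progress of the bonds, bond orders are Wiberg bond orders in the IAO basis, at B3LYP-D3(BJ)/def2-SVP. Turning to C9-N4, the two members are about the same in the C9-N4 distance and the mean share of their change in bond order that the two forming bonds have made, all at the transition state. How evenly do the two new bonds change? The calculation assigns a synchronicity of 0.78 at the transition state of the difluoromethyl member, and a synchronicity of 0.83 at the transition state of the trifluoromethyl member. As for the position on the path, the transition state is early in both members.

Where does the step end? The computed products give this comparison: the reaction energy in electronic energy between the separate, relaxed molecules of the two sides at ωB97M-V/def2-TZVP//B3LYP-D3(BJ)/def2-SVP in the gas phase for the trifluoromethyl member, -26.3 kcal/mol, is higher than that for the difluoromethyl member, -27.9 kcal/mol. A second pair of barriers comes from the geometry calculation itself: the barrier in electronic energy above the separated molecules at B3LYP-D3(BJ)/def2-SVP in the gas phase for the difluoromethyl member, 3.6 kcal/mol, is lower than that for the trifluoromethyl member, 5.6 kcal/mol.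

Does the O3-C7 distance at the transition state go along with the barrier here?

In this pair the lower barrier in electronic energy above the separated molecules at ωB97M-V/def2-TZVP//B3LYP-D3(BJ)/def2-SVP in the gas phase goes with the longer O3-C7 distance at the transition state.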